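`Br[C:4]([CH:3]=[CH2:1])=[CH2:8].O=C(C(F)(F)F)[CH:9]=[CH2:7]`

Six carbon atoms make up the ring of reacting atoms at the saddle point: C1, C3, C4 and C8 of the diene `[CH2:1]=[CH:3][C:4](=[CH2:8])Br`, and C7 and C9 of the enone `[CH2:7]=[CH:9]C(=O)C(F)(F)F`. The diene carries bromine on C4. In the enone, C9 carries the trifluoroacetyl group and C7 is a methylene end.

What has to happen in this ring? C1-C9 forms and C8-C7 forms. C1-C3, C4-C8 and C9-C7 each drop to a single bond, and C3-C4 rises to a double bond. The product is the cyclohexene `O=C([C@H:9]1[CH2:1][CH:3]=[C:4](Br)[CH2:8][CH2:7]1)C(F)(F)F`, with bromine still on C4 and the acyl group on the stereocentre C9. The diene reacts s-cis, and the saddle point located here is the exo one.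

Where do the structures come from? The saddle point, the two reactants and the product were optimised at B3LYP-D3(BJ)/def2-SVP in the gas phase. Every other level named below is a single point on those structures.

How high does the saddle point lie, and how does that number depend on the level chosen? A convention is needed before any energy: unless something else is named, an energy here is an electronic energy at B3LYP-D3(BJ)/def2-SVP in the gas phase, and a barrier is counted from the separated molecules.

For the geometry's own level the result is a 5.7 kcal/mol barrier in electronic energy above the separated molecules at B3LYP-D3(BJ)/def2-SVP in the gas phase.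

What comes out with the same functional and the other basis set? There the single points yield a 4.9 kcal/mol barrier in electronic energy above the separated molecules at B3LYP-D3(BJ)/6-31G(d)//B3LYP-D3(BJ)/def2-SVP in the gas phase.

And what with the other functional? The calculation finds a 10.0 kcal/mol barrier in electronic energy above the separated molecules at ωB97X-D/def2-SVP//B3LYP-D3(BJ)/def2-SVP in the gas phase.

What of the energy of the whole step? The geometry's own level has a reaction energy of -47.8 kcal/mol in electronic energy between the separate, relaxed molecules of the two sides at B3LYP-D3(BJ)/def2-SVP in the gas phase. With the second basis set it is a reaction energy of -48.1 kcal/mol in electronic energy between the separate, relaxed molecules of the two sides at B3LYP-D3(BJ)/6-31G(d)//B3LYP-D3(BJ)/def2-SVP in the gas phase. The third level comes to a reaction energy of -55.7 kcal/mol in electronic energy between the separate, relaxed molecules of the two sides at ωB97X-D/def2-SVP//B3LYP-D3(BJ)/def2-SVP in the gas phase.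

How do the barriers stand against that of the geometry's own level? As for the change of basis set, going from B3LYP-D3(BJ)/def2-SVP to B3LYP-D3(BJ)/6-31G(d)//B3LYP-D3(BJ)/def2-SVP, in electronic energy in the gas phase, moves the barrier, counted from the separated molecules, by 0.8 kcal/mol, which counts as about the same.

As for the change of functional, going from B3LYP-D3(BJ)/def2-SVP to ωB97X-D/def2-SVP//B3LYP-D3(BJ)/def2-SVP, in electronic energy in the gas phase, raises the barrier, counted from the separated molecules, by 4.3 kcal/mol. Outside that comparison, ωB97M-V/def2-TZVP, which benchmarks usually find more accurate, gives this step a barrier of 13.7 kcal/mol and a reaction energy of -48.1 kcal/mol on the same geometries.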